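An oxygen bearing an allyl group and a doubly bonded sulfur sit on the same carbon in this reaction: `CC(=O)c1ccc(S[C:3]([O:7][CH2:1][CH:2]=[CH2:5])=[S:9])cc1>>CC(=O)c1ccc(S[C:3](=[O:7])[S:9][CH2:5][CH:2]=[CH2:1])cc1`. As drawn, from left to right, this step is a concerted [3,3] rearrangement of an O-allylic thiono compound to the S-allylic thiolo compound.

In the starting material that shared carbon is C3. It has three neighbours: O7 by a single bond, S9 by a double bond, and a second sulfur, unlabelled, by a single bond. That second sulfur leads to a benzene ring, which carries an acetyl group para to it. On the far side of O7 comes the allyl chain: C1 is the methylene carbon joined to O7, C2 is the alkene carbon with one hydrogen, and C5 is the methylene end of the C2-C5 double bond. S9 and C5 have no bond between them in the drawing, and these are the two ends that must meet.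

At the saddle point C1, C2, C5, S9, C3 and O7 make up a ring of six atoms, in a boat shape. S9-C5 forms and O7-C1 breaks. C3-O7 rises to a double bond, and S9-C3 drops to a single bond. On the chain, C2-C5 drops to a single bond and C1-C2 rises to a double bond. The product `[CH2:1]=[CH:2][CH2:5][S:9][C:3](=[O:7])Sc1ccc(C(C)=O)cc1` has a carbonyl at C3 with two sulfur atoms on it, and C1 is now the methylene end of the alkene.

Electronic energies in the gas phase, barriers from the reactant at its lowest located minimum; both levels on geometries from B3LYP-D3(BJ)/def2-SVP. This step's barrier is 32.6 kcal/mol at M06-2X/def2-TZVP and 31.3 kcal/mol at ωB97M-V/def2-TZVP: it moves by -1.3 kcal/mol. Over 201 steps of the class, computed alike, that change has a median of -1.1 kcal/mol; its middle eight tenths run from -1.5 kcal/mol to -0.6 kcal/mol: this step lies inside that span. The rule to carry over to a next step of this class computed alike: barrier at M06-2X/def2-TZVP plus the class's median gives the barrier at ωB97M-V/def2-TZVP, within 0.5 kcal/mol for eight of ten or more of the steps counted. This step's own two misses: 1.3 kcal/mol with nothing added, 0.2 kcal/mol with the median added (31.5 kcal/mol against 31.3 kcal/mol); the second is within the allowance. This step is itself among the 201 steps counted.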